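`C[n:8]1[n:6][n:5][c:7](-c2ccccc2-c2ccoc2)[n:4]1`

Look at what sits on the reacting atoms. The ring has five atoms, four nitrogens and one carbon. N8 carries a methyl group, and C7 carries a phenyl ring, which has a furan ring on its neighbouring carbon. N4, N5 and N6 carry no group at all. Here is the step as drawn: `C[n:8]1[n:6][n:5][c:7](-c2ccccc2-c2ccoc2)[n:4]1>>C[N-:8][N+:4]#[C:7]c1ccccc1-c1ccoc1.[N:6]#[N:5]`.

What has to change? Two bonds break, C7-N5 and N8-N6. N5 and N6 leave as dinitrogen. In the drawn product, C7 and N4 are joined by a triple bond, N4 has a positive formal charge and N8 a negative one. As drawn, from left to right, this step is a loss of dinitrogen from a 2,5-disubstituted tetrazole to a nitrile imine.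

You now have one saddle point between these two ends, and you will meet several correct numbers for its barrier. How high is it in the reference setting? How does the number move when you keep the geometries and change the level? And what happens when a continuum medium surrounds the molecule?

Let us fix the terms: what follows is electronic energy at ωB97M-V/def2-TZVP on geometries from B3LYP-D3(BJ)/def2-SVP in the gas phase wherever nothing else is named, with each barrier counted from the reactant at its lowest located minimum. How high, then? The step faces a barrier of 49.6 kcal/mol in electronic energy above the reactant at its lowest located minimum at ωB97M-V/def2-TZVP//B3LYP-D3(BJ)/def2-SVP in the gas phase.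

Now keep the geometries and change only the level. What do you get? On the geometries optimised at B3LYP-D3(BJ)/def2-SVP, the saddle point's and those of the minima on both sides, the barrier in electronic energy above the reactant at its lowest located minimum in the gas phase comes to 41.3 kcal/mol at B3LYP-D3(BJ)/def2-SVP, 50.1 kcal/mol at M06-2X/6-31G(d), 48.5 kcal/mol at M06-2X/def2-TZVP, 52.9 kcal/mol at ωB97X-D/def2-SVP and 49.6 kcal/mol at ωB97M-V/def2-TZVP.

Take the level of the geometries as your reference and compare one level at a time. For the first comparison, in electronic energy in the gas phase, the change from B3LYP-D3(BJ)/def2-SVP to M06-2X/6-31G(d)//B3LYP-D3(BJ)/def2-SVP raises the barrier, counted from the reactant at its lowest located minimum, by 8.8 kcal/mol. Next, in electronic energy in the gas phase, the change from B3LYP-D3(BJ)/def2-SVP to M06-2X/def2-TZVP//B3LYP-D3(BJ)/def2-SVP raises the barrier, counted from the reactant at its lowest located minimum, by 7.2 kcal/mol. For the third, in electronic energy in the gas phase, the change from B3LYP-D3(BJ)/def2-SVP to ωB97X-D/def2-SVP//B3LYP-D3(BJ)/def2-SVP raises the barrier, counted from the reactant at its lowest located minimum, by 11.6 kcal/mol.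

What about the medium? You have two solvents here, each in two continuum models. Begin with one of them: going from the gas phase to a conductor-like polarizable continuum model of toluene at B3LYP-D3(BJ)/def2-SVP, in electronic energy, raises the barrier, counted from the reactant at its lowest located minimum, by 2.1 kcal/mol. With its second model, going from the gas phase to the SMD (solvation model based on density) continuum model of toluene at B3LYP-D3(BJ)/def2-SVP, in electronic energy, raises the barrier, counted from the reactant at its lowest located minimum, by 2.3 kcal/mol. Turn to the other solvent: going from the gas phase to a conductor-like polarizable continuum model of acetonitrile at B3LYP-D3(BJ)/def2-SVP, in electronic energy, raises the barrier, counted from the reactant at its lowest located minimum, by 3.7 kcal/mol. With its second model, going from the gas phase to the SMD (solvation model based on density) continuum model of acetonitrile at B3LYP-D3(BJ)/def2-SVP, in electronic energy, raises the barrier, counted from the reactant at its lowest located minimum, by 4.4 kcal/mol.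

Where does the step lead? The path shows a 20.1 kcal/mol reaction energy in electronic energy between the minima at the two ends of the path at B3LYP-D3(BJ)/def2-SVP in the gas phase. The step has a 23.1 kcal/mol reaction energy in electronic energy between the minima at the two ends of the path at ωB97M-V/def2-TZVP//B3LYP-D3(BJ)/def2-SVP in the gas phase.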